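Student: If `NOC(N)O` hands two hydrogens to propene, where along the path do the bonds change, and how high is the climb?

Start with what the drawings show. In `NO[CH:8](N)[OH:1]` the carbon C8 carries four things: the hydrogen H8, an amino group, an oxygen that is itself tied to a second amino group, and the hydroxyl oxygen O1, which bears H1. In `C[CH:3]=[CH2:9]` the carbon C3 carries the methyl group and C9 is the methylene end. The products are `NO[C:8](N)=[O:1]` and `C[CH2:3][CH3:9]`. Reading reactants against products gives the list of changes. C3-H8 forms and C9-H1 forms. H8-C8 breaks and H1-O1 breaks. C8-O1 rises to a double bond, and C3-C9 drops to a single bond. The reacting atoms C8, H8, C3, C9, H1 and O1 form a ring of six atoms at the transition state.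

What would one expect from the structures alone? The forecaster reasoned that the lone pairs of the neighbours on C8 push electron density into the bond to H8. It reasoned that the same neighbours would steady positive charge growing on C8 as H8 departs. On the sequence, the forecaster expected H8-C8 to change ahead of H1-O1, with the proton expected to go as the oxygen takes on carbonyl character. The forecaster pictured both hydrogens in flight across one transition state, so that the path would need no intermediate. It reasoned that the balance of making and breaking on each side of the ring should put the transition state midway. For the height, the forecaster thought that the lost pi bond and the ordering of two hydrogens in a ring would cost energy, and it expected the substituents on C8 and the new carbonyl group to give some of that back.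

Now walk the path. Two conventions come beforehand: unless something else is named, an energy here is an electronic energy at B3LYP-D3(BJ)/def2-SVP in the gas phase, and a barrier is counted from the complex of the two partners; and the charges are IAO charges and the bond orders are of Wiberg's kind, in the IAO basis.

Look at the middle of the stretch, where all four bonds to hydrogen are worth reading side by side: at 50% of the stretch of the path in which the bonds change the electronic energy at B3LYP-D3(BJ)/def2-SVP in the gas phase is 31.9 kcal/mol above the complex of the two partners, with C3-H8 at 1.46 Å (bond order 0.38), C9-H1 at 1.31 Å (0.50), H8-C8 at 1.27 Å (0.54), H1-O1 at 1.28 Å (0.38). Where is the top of the path? In the calculation, the transition state lies at 48% of the stretch of the path in which the bonds change. Concerning that location, the blind forecast that the transition state would be central holds: judged by how far the bond changes have come, the transition state is central.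

How high is the top? The path's own level yields a barrier of 32.2 kcal/mol in electronic energy above the complex of the two partners at B3LYP-D3(BJ)/def2-SVP in the gas phase. The second level, on the same geometries, yields a barrier of 40.7 kcal/mol in electronic energy above the complex of the two partners at ωB97M-V/def2-TZVP//B3LYP-D3(BJ)/def2-SVP in the gas phase. The blind forecast of 33.0 kcal/mol for the barrier in electronic energy above the complex of the two partners at B3LYP-D3(BJ)/def2-SVP in the gas phase was 0.8 kcal/mol too high, which counts as a hit.

Next, the question of sequence. For the two new bonds to carbon, along the path C9-H1 and C3-H8 change together. As to the two bonds of the donor molecule, the blind forecast that H8-C8 would change before H1-O1 along the path has the numbers leaning against it: at the middle of the stretch they put H1-O1 ahead, though not by enough on every measure for a firm call. On the number of stages, the forecast that the path would run in one stage holds: the path has a single stage.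

Finally, go to the product end and look again at the same four distances, now with both hydrogens sitting on the carbons of the propane: at 98% of the stretch of the path in which the bonds change the electronic energy at B3LYP-D3(BJ)/def2-SVP in the gas phase is 11.7 kcal/mol below the complex of the two partners, with C3-H8 at 1.09 Å (bond order 0.90), C9-H1 at 1.09 Å (0.90), H8-C8 at 1.83 Å (0.05), H1-O1 at 1.75 Å (0.05).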